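On the left of `CCOC(=O)[CH2:1][C:2](=O)[N:4]=[N+:7]=[N-:3]>>CCOC(=O)[CH2:1][N:4]=[C:2]=O.[N:7]#[N:3]`, the methylene carbon C1 sits between two carbonyl carbons: that of an ethyl ester group on one side and C2 on the other. C2 carries a carbonyl oxygen and the azide chain, in which N4 is the nitrogen bonded to C2, N7 the middle nitrogen with a formal positive charge, and N3 the end nitrogen with a formal negative charge. As drawn, from left to right, this step is a Curtius rearrangement. The single molecule on the left is an acyl azide. The right side has two separate molecules, an isocyanate and dinitrogen. The isocyanate is ethyl isocyanatoacetate: C1 stands between the ester carbonyl carbon and N4, and C2 is the middle carbon of the isocyanate group, with N4 on one side and its oxygen on the other. Dinitrogen is the pair N7 and N3, and neither atom bears a formal charge there. One new bond appears on the product side: C1-N4 forms. Two bonds are gone: C1-C2 breaks, and N4-N7 breaks. C1 passes from C2 to N4. C2-N4, drawn single on the left, rises to a double bond. N7-N3 is drawn double on the left and triple on the right.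

Only the level of the energy changes: the geometries are those of B3LYP-D3(BJ)/def2-SVP; each reaction energy is taken between the separate, relaxed molecules of the two sides; the energies are electronic, in the gas phase. From B3LYP-D3(BJ)/def2-SVP to B3LYP-D3(BJ)/def2-TZVP this step's reaction energy goes from -45.1 kcal/mol to -49.7 kcal/mol, a shift of -4.6 kcal/mol. Within the class, over 224 counted steps, the shift has a median of -4.8 kcal/mol, eight of ten from -5.4 kcal/mol to -4.5 kcal/mol; this step, one of those counted, lies inside that span. For a further step of this class, its reaction energy at B3LYP-D3(BJ)/def2-SVP less 4.8 kcal/mol stands for the one at B3LYP-D3(BJ)/def2-TZVP, allowing 0.6 kcal/mol (how far the span above reaches from its median); that margin is on the change of level alone. On this step: -45.1 kcal/mol less 4.8 kcal/mol gives -49.9 kcal/mol, where B3LYP-D3(BJ)/def2-TZVP gives -49.7 kcal/mol, 0.2 kcal/mol away, inside the margin.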